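Which bonds have to be made and which broken in `C[N:6]=[C:7]=[N:8]C.Fc1c(F)c(F)c([C:5](=[O:3])[OH:1])c(F)c1F>>C[NH:6]/[C:7](=[N:8]/C)[O:3][C:5](c1c(F)c(F)c(F)c(F)c1F)=[O:1]`?

The step drawn here, read from left to right, is an addition of a carboxylic acid to a carbodiimide over a ring of six, giving the O-acylisourea. Two bonds form, N6-H1 and C7-O3, and one breaks, O1-H1.

What is the molecule that receives H1? It is `C[N:6]=[C:7]=[N:8]C`, a carbodiimide. Its carbon C7 stands between N6 and N8, with a double bond to each. Each of these two nitrogens carries one methyl group, and the two ends of the molecule are alike as drawn, with N6 being the end that takes up H1.

What is its partner? It is `[O:3]=[C:5]([OH:1])c1c(F)c(F)c(F)c(F)c1F`, a carboxylic acid. O3 is its carbonyl oxygen, and O1 is its hydroxyl oxygen, the one that carries H1. The carboxyl carbon C5 stands on a benzene ring, and each of the other five ring positions bears a fluorine atom.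

What stands on the product side? One molecule stands there, `C/[N:8]=[C:7](/[NH:6]C)[O:3][C:5](=[O:1])c1c(F)c(F)c(F)c(F)c1F`. The former H1 is bonded to N6, and O3 bridges C7 and C5.

What becomes of the bonds that neither form nor break? N6-C7 drops to a single bond. O3-C5 drops to a single bond as well. C5-O1 rises to a double bond. The oxygen drawn as carbonyl in the acid is thus the ester-type link in the product, and the oxygen that carried H1 is the new carbonyl oxygen.

Each reaction energy is the difference between the separate, relaxed molecules of the two sides: what the product side has, less what the reactant side has; throughout this class two molecules become one; energies, geometries and harmonic frequencies alike come from B3LYP-D3(BJ)/def2-SVP, gas phase; free energies are for ideal gases at 298.15 K, each species at 1 atm.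

The correction of this step is +15.3 kcal/mol: its reaction energy is -21.4 kcal/mol in electronic energy and -6.1 kcal/mol in free energy.

+13.2 kcal/mol is the entropy term by itself: two freely moving molecules have become one, which trades translation and rotation for vibration; zero-point energy and thermal enthalpy make up the other +2.1 kcal/mol of the correction.

Over 22,021 computed steps of every class in which two molecules become one (up to 28 non-hydrogen atoms), the corrections have their median at +18.1 kcal/mol; +16.1 kcal/mol to +19.7 kcal/mol holds four in five; for a similar step of a class not counted here: add 18.1 kcal/mol to its electronic reaction energy; margin 2.0 kcal/mol. That margin comes from the classes counted, most of them cycloadditions, and does not hold for every class: many steps that join two molecules add only about 15 kcal/mol.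

Narrowed to this class (49 counted steps) the median correction is +15.1 kcal/mol and four in five fall between +14.5 kcal/mol and +16.5 kcal/mol; this step lies inside that range.

The reaction energy in free energy of a further step of this class is estimated by its electronic reaction energy plus 15.1 kcal/mol, the margin being 1.4 kcal/mol (how far that range reaches from its median); a margin here is on the correction alone, not on the reaction energy's own accuracy.

For this step the coarser estimate is -3.3 kcal/mol, the computed value -6.1 kcal/mol: 2.8 kcal/mol away, outside the coarser rule's margin of 2.0 kcal/mol.

The class's rule yields -21.4 kcal/mol plus 15.1 kcal/mol, that is -6.3 kcal/mol, and leaves 0.2 kcal/mol to the computed -6.1 kcal/mol: inside the class's margin of 1.4 kcal/mol; the nearer estimate is the class's.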